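In `CO[C@@H:8]1[C:9](=O)[CH:6]=[C:1]1C1CC1>>CO/[CH:8]=[C:1](/C1CC1)[CH:6]=[C:9]=O`, one bond has to be broken, C9-C8, and no bond has to be made between atoms that stand apart in the reactant. Three further bonds change their order in the same step: C9-C6 rises to a double bond, C1-C8 rises to a double bond, and C6-C1 drops to a single bond. The reactant is a cyclobutenone, a four-membered ring of the carbons C1, C6, C8 and C9. C9 is the carbonyl carbon. C6 bears one hydrogen and is doubly bonded to C1, C1 carries the cyclopropyl group, and C8 carries the methoxy group and one hydrogen. C8 is the one stereocentre of the drawn reactant. The bond to be broken is the ring bond between the carbonyl carbon and the carbon with the methoxy group. Cutting it opens the ring and leaves a chain that runs from C8 through C1 and C6 to C9. In the product this chain has double bonds at C1-C8 and C9-C6, with a single bond at C6-C1 between them. C9 keeps its double bond to oxygen and has a second double bond on its other side, and this end of the chain is a ketene. C8 is no stereocentre in the product. As drawn, the methoxy group stands cis to C6 across the C1-C8 double bond and trans to the cyclopropyl group. The three-membered ring of the cyclopropyl group is the one ring left in the product, and the product is an isomer of the reactant. What does it cost to reach the saddle point of this opening?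

Energies are electronic, at B3LYP-D3(BJ)/def2-SVP; the barrier is counted from the minimum at the reactant end of the path; each number in a solvent rests on single points at the gas-phase geometries and is set against the gas phase; 0.5 kcal/mol or less counts as about the same. For this ring opening the calculation finds a barrier of 31.9 kcal/mol in the gas phase. The conductor-like model raises the barrier by 2.0 kcal/mol in acetonitrile and raises it by 1.1 kcal/mol in toluene. SMD raises the barrier by 2.4 kcal/mol in acetonitrile and raises it by 1.6 kcal/mol in toluene. For each solvent the two continuum models, the conductor-like one and SMD, give barriers within 0.5 kcal/mol of each other. Charges are IAO charges. The labelled atoms are the carbons of the ring as drawn in the reactant, C1, C6, C8 and C9, and at them C9-C8 breaks, C9-C6 and C1-C8 rise to double bonds, and C6-C1 drops to a single bond. At the transition state the labelled atoms bear 0.13 e more charge, signs aside, than at the reactant end of the path. Take 100 steps computed alike whose labelled atoms bear over 0.10 e more charge, signs aside, at the transition state: acetonitrile in the conductor-like model lowers the barrier in 64 of them, leaves it about the same in 20 and raises it in 16; this step is among the 16 with the higher barrier; in SMD acetonitrile raises this step's barrier.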